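In `C[C:4](=O)[O:3]/[C:7](C)=[CH:9]\[C:6](c1cccc(C#N)c1)=[O:1]>>C[C:4](=O)[O:1]/[C:6](c1cccc(C#N)c1)=[CH:9]\[C:7](C)=[O:3]`, O1-C4 forms. In the same step, O3-C4 breaks. The step drawn here, read from left to right, is a 1,5-shift of an acyl group between the two oxygens of an enol ester of a 1,3-dicarbonyl compound. The reactant `C[C:4](=O)[O:3]/[C:7](C)=[CH:9]\[C:6](=[O:1])c1cccc(C#N)c1` is an enol ester: O3 joins the acyl carbon C4 to the alkene carbon C7, and C7 is doubly bonded to C9. C9 carries one hydrogen and is singly bonded to C6, the carbon of a ketone whose oxygen is O1. The five atoms O3, C7, C9, C6 and O1 therefore make an unbroken chain, and C4 stands on the O3 end of it. As drawn, O3 and C6 lie cis across the double bond between C7 and C9. C4 carries a methyl group and a carbonyl oxygen with no label, and both stay on C4 through the step. C7 bears a methyl group. C6 bears a benzene ring, and that ring has a cyano group meta to C6. Along the chain, O1-C6 drops to a single bond and C6-C9 rises to a double bond. C9-C7 drops to a single bond, and C7-O3 rises to a double bond. The product `C[C:7](=[O:3])/[CH:9]=[C:6](\[O:1][C:4](C)=O)c1cccc(C#N)c1` is again an enol ester, now with O1 joining C4 to the alkene carbon C6. C6 is doubly bonded to C9 and keeps its cyano-bearing benzene ring. C7 has become a ketone carbon, with O3 as its oxygen and its methyl group still in place. As drawn, O1 and C7 lie cis across the double bond between C6 and C9. The ketone of the reactant stands next to the benzene ring, and the ketone of the product stands next to a methyl group. The acyl group, which began on the oxygen at the methyl-bearing carbon, ends on the oxygen at the ring-bearing carbon.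

How far a bond has come means the share that it has made of its change in Wiberg bond order between the path's two ends; energies are electronic, at B3LYP-D3(BJ)/def2-SVP, in the gas phase, counted from the minimum at the reactant end of the path. 12.2 kcal/mol is the barrier, +0.6 kcal/mol the reaction energy. The saddle point in numbers: O1-C4 1.75 Å (bond order 0.47) and O3-C4 1.76 Å (bond order 0.46). 51%: so far, on the mean, the two forming and breaking bonds have come at the saddle point; over 73 steps of the class, computed alike, the median is 50%, and the middle eight tenths run from 49% to 51%: this step lies at the upper edge of that span, within a point of its end. Halved at the median of their reaction energies, +0.3 kcal/mol, these steps show a median of 50% at the saddle points of the half with the lower reaction energies and of 51% in the other half: within a point of each other: in this class the two halves do not part; this step is of the half with the higher reaction energies. Three classes, computed alike and ordered by their median reaction energies, each with that median and, behind it, the median of how far the bonds have come at its saddle points: a 1,3-dipolar cycloaddition of a nitrile oxide to an alkene, 1,461 steps: -34.6 kcal/mol, 26%; a [2+2] cycloaddition of a ketene with a carbonyl compound to a beta-lactone, 342 steps: -30.7 kcal/mol, 34%; this step's class, 73 steps: +0.3 kcal/mol, 50%. On a next step of this step's class allow for one point to either side of the class's median: eight of ten or more of its steps lie within that. At the more reliable ωB97M-V/def2-TZVP the median reaction energy for the 1,3-dipolar cycloaddition of a nitrile oxide to an alkene would be about -45 kcal/mol in place of -34.6 kcal/mol.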